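I start at the reactant end, with every bond still as drawn. The molecule is `C[C:7](C(O)[CH:5]([C:9](=O)O)[NH2:3])=[O:1]`. I walk the chain. C7 is the ketone carbon, double-bonded to O1 and carrying a methyl group. Next to it sits a carbon with a hydroxyl group. Then comes C5, which carries two things: the carboxylic acid carbon C9 and the amine nitrogen N3. H3 is one of the hydrogens on N3.

Now the product, `[H]/[N:3]=[CH:5]/C(O)[C:7](C)([OH:1])[C:9](=O)O`. I compare atom by atom. C9 has left C5 and sits on C7. H3 has left N3 and sits on O1. So I write my list. C9-C7 forms. O1-H3 forms. C5-C9 breaks. N3-H3 breaks. C5-N3 rises to a double bond. C7-O1 drops to a single bond. The acid group migrates along the chain, and a hydrogen crosses from nitrogen to oxygen. The reacting atoms form a ring of six atoms at the transition state.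

My questions are these. Where on the path does the transition state lie? How high is it? Does the carbon migration run alongside the hydrogen transfer, or does one of them run behind the other? I commit to answering them in that order.

I need conventions. For bonding, the charges are IAO charges and the bond orders are of Wiberg's kind, in the IAO basis. For energies, what follows is electronic energy at B3LYP-D3(BJ)/def2-SVP in the gas phase wherever nothing else is named, with each barrier counted from the minimum at the reactant end of the path.

I go to the top of the path. There I look at C9 and ask how it stands between its old partner C5 and its new partner C7. I also look at H3 and ask whose hydrogen it is. In the computed path, 56% into the stretch of the path in which the bonds change, the electronic energy at B3LYP-D3(BJ)/def2-SVP in the gas phase stands at 57.4 kcal/mol above the minimum at the reactant end of the path; C9-C7 is 2.10 Å long (bond order 0.38), O1-H3 is 1.57 Å long (0.18), C5-C9 is 2.38 Å long (0.18), N3-H3 is 1.08 Å long (0.71). That is the summit: the transition state comes at 56% of the stretch of the path in which the bonds change. On its position among the bond changes, judged by how far the bond changes have come, the transition state is central.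

Now the height. The climb comes out as a barrier of 57.4 kcal/mol in electronic energy above the minimum at the reactant end of the path at B3LYP-D3(BJ)/def2-SVP in the gas phase. A second energy on the same geometry yields a barrier of 62.1 kcal/mol in electronic energy above the minimum at the reactant end of the path at ωB97M-V/def2-TZVP//B3LYP-D3(BJ)/def2-SVP in the gas phase.

Next, the sequence. I take the carbon-carbon cleavage against the hydrogen transfer. The calculation finds that along the path O1-H3 lags behind C5-C9. For the nitrogen side of the same hydrogen, along the path N3-H3 lags behind C5-C9. And the two bonds to H3 relative to each other? Here along the path N3-H3 and O1-H3 change together. I want positions for this. For the breaking carbon-carbon bond, C5-C9 is half changed at 36% of the stretch of the path in which the bonds change. For the hydrogen's arrival, O1-H3 is half changed at 68% of that stretch. Is there any pause between these events? On that, the path has a single stage.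

One thing remains. I follow the path to its product end. There I check that C9 is settled on C7, that the former H3 belongs to O1, and what distance remains between H3 and N3. At that end, 100% into the stretch of the path in which the bonds change, the electronic energy at B3LYP-D3(BJ)/def2-SVP in the gas phase stands at 19.8 kcal/mol above the minimum at the reactant end of the path; C9-C7 is 1.63 Å long (bond order 0.86), O1-H3 is 0.99 Å long (0.73), C5-C9 is 2.63 Å long (0.01), N3-H3 is 1.72 Å long (0.14).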